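Look at the reaction as drawn, structures and nothing else: `C[C@@H](O)[C@H]1C(=O)N2C(C(=O)O)=C(S[C@H]3C[C@@H](/C=C/c4ccns4)[N@H+:6]([C@@:1](Oc4ccccc4)(OC(C)(C)C)[O-:5])C3)[C@H](C)[C@H]12.[c:3]1(=[O:11])[nH:8]cccc1>>O([C@@:1]([N:6]1C[C@@H](SC2=C(N3[C@H]([C@H]2C)[C@H](C3=O)[C@H](O)C)C(=O)O)C[C@H]1/C=C/c1ccns1)(Oc1ccccc1)[OH:5])C(C)(C)C.[OH:11][c:3]1cccc[n:8]1`. The forecaster thought of the charges first: it pictured an ammonium proton on N6 and an alkoxide on O5 at the neighbouring carbon C1.

As drawn, the step is a proton relay through 2-pyridone that turns a zwitterionic tetrahedral adduct into the neutral form.

What can you read off the drawing yourself? In the substrate N6 bears H6 and is bonded to C1, and O5 is bonded to C1 as well. In the pyridone N8 bears H8, and C3 bears O11. Two bonds form, O5-H8 and H6-O11, and two break, N6-H6 and N8-H8. O11-C3 is drawn as a double bond in the pyridone and turns into a single bond in the product.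

Which proton should go first? The forecaster expected H8 to move first because the alkoxide would be the strongest base present. It expected H8 to lie largely on O5 at the saddle point. And H6? The forecaster reasoned that O11 would become strongly basic only once the pyridone had lost H8. It expected H6 to be stretched between N6 and O11. The developing pyridonate should then be a potent base toward the ammonium, which would carry H6 some distance toward O11.

And the height of the barrier? The forecaster reasoned that the separated charges would be poorly stabilised in the gas phase. It argued that the aryloxy and tert-butoxy groups on C1 would temper the alkoxide somewhat and that it would remain a very strong base. It expected the barrier to be mainly the cost of the asynchronous motion and of the tautomer change in the pyridone.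

Now to the calculation. Numbers mean gas-phase electronic energy, measured from the minimum on the reactant side; at the start of the path the molecules lie together as one complex. The neural network potential OrbMol v2 gave both geometries and energies.

How high is the barrier? The calculation arrives at a barrier that comes to 6.5 kcal/mol; the blind guess of 4.0 kcal/mol for the barrier came out 2.5 kcal/mol too low. Just one starting conformer and arrangement of the partners was followed.

How far have the bonds changed at the saddle point? GFN2-xTB yielded the bond orders, of Wiberg's kind. The carbon-oxygen bonds show C1-O5 with a bond order of 1.18 at the saddle point and O11-C3 with a bond order of 1.27.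

Now H8, the proton that the pyridone gives up. Its two bonds stand at N8-H8 with a bond order of 0.59 and O5-H8 with a bond order of 0.29. What about the lengths? You begin with N8-H8 measuring 1.04 Å at the start of the path. Next comes N8-H8 measuring 1.16 Å in the transition state beside an O5-H8 distance of 1.36 Å in the transition state. The forecast of 1.12 Å for O5-H8 was 0.24 Å too short. For the new hydroxyl group you have O5-H8 of length 1.00 Å at the path's end.

Then H6, the proton that N6 gives up. Its two bonds stand at N6-H6 with a bond order of 0.28 at the transition state and H6-O11 with a bond order of 0.59. Its outer lengths are N6-H6 measuring 1.05 Å in the path's first minimum and H6-O11 measuring 0.99 Å at the product end. The saddle point itself shows an N6-H6 separation of 1.44 Å at the saddle point and H6-O11 measuring 1.11 Å at the saddle point. The forecast of 1.30 Å for H6-O11 came out 0.19 Å too long. The guess that H8 would move first and lie largely on O5 did not hold: at the saddle point H6 is ahead, and H8 is still mostly on N8. The potential mimics ωB97M-V/def2-TZVPD. To match DFT on steps of this kind, the energy of the saddle point was lowered by three tenths of a kcal/mol. Zero-point energy is missing from the electronic energies, while a hydrogen moves in this step.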